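`C[C:5]1(C)[CH:1]=[CH:6][CH:7]=[C:9](c2cc(F)cc(F)c2)[S:2]1`

Of the bonds S2-C5, S2-C9, C5-C1, C1-C6, C6-C7 and C7-C9, which have to be made or broken in `C[C:5]1(C)[CH:1]=[CH:6][CH:7]=[C:9](c2cc(F)cc(F)c2)[S:2]1>>C[C:5](C)=[CH:1]/[CH:6]=[CH:7]\[C:9](c1cc(F)cc(F)c1)=[S:2]`? The step drawn here, read from left to right, is a six-electron ring opening of a 2H-thiopyran, in which the bond from sulfur to the saturated ring carbon breaks, to an open-chain thiocarbonyl compound with a cis middle double bond.

What is the reactant? It is a neutral six-membered ring built from S2, C5, C1, C6, C7 and C9. S2 is joined by single bonds to C5 and to C9. C5 is the saturated ring carbon: beside its bonds to S2 and C1 it carries two methyl groups. C1-C6 and C7-C9 are the ring's two double bonds, and C6-C7 is the single bond between them. C1, C6 and C7 each carry one hydrogen. C9 carries a phenyl ring with a fluorine atom on each of the two positions meta to C9.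

Which bonds change? S2-C5 breaks, and the drawing shows no bond that forms between atoms that were apart. C1-C6 drops to a single bond, and C7-C9 drops to a single bond too. S2-C9 rises to a double bond, as do C5-C1 and C6-C7.

What is new in the product? The ring is gone, and the molecule is an open chain, still neutral. S2 now bears C9 alone, as a terminal thiocarbonyl sulfur. C5, with its two methyl groups, stands at the far end of the chain as a doubly bonded carbon.

Both barriers are electronic energies in the gas phase, counted from the reactant at its lowest located minimum, on geometries from B3LYP-D3(BJ)/def2-SVP. 25.3 kcal/mol at B3LYP-D3(BJ)/def2-SVP, 25.5 kcal/mol at B3LYP-D3(BJ)/def2-TZVP: this step's barrier moves by +0.2 kcal/mol between the two. The median move among 290 steps of its class computed alike is +0.3 kcal/mol; eight of ten are found in the span from +0.1 kcal/mol to +0.7 kcal/mol: this step lies inside that span. The class's median move, +0.3 kcal/mol, is slight, and the allowance is what counts; the class's median added to the barrier at B3LYP-D3(BJ)/def2-SVP estimates the barrier at B3LYP-D3(BJ)/def2-TZVP for a next step computed alike, 0.4 kcal/mol being the allowance: among the steps counted the allowance covered eight of ten or more. With nothing added this step's barriers at B3LYP-D3(BJ)/def2-SVP and at B3LYP-D3(BJ)/def2-TZVP lie 0.2 kcal/mol apart; the sum comes to 25.6 kcal/mol with the median, 0.1 kcal/mol away: within the allowance. This step belongs to the 290 steps counted. B3LYP-D3(BJ)/def2-TZVP puts this step's barrier too low: on the same geometries ωB97M-V/def2-TZVP gives 32.9 kcal/mol.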